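Start with the groups on the reacting atoms, as you see them drawn here: `O=[C:9]([CH:2]=[N+:4]=[N-:3])[CH2:6]Cc1ccc(C(F)(F)F)cc1>>[N:3]#[N:4].O=[C:9]=[CH:2][CH2:6]Cc1ccc(C(F)(F)F)cc1`. As drawn, from left to right, this step is a Wolff rearrangement.

There is one molecule on the left. What does C9 carry? It is a carbonyl carbon: a double bond goes to its oxygen, and its two other bonds go to C2 and C6. What sits on C2? It bears one hydrogen, its bond to C9, and a double bond to N4. N4 bears a formal positive charge and the terminal nitrogen N3 a formal negative charge, so C2, N4 and N3 make up a diazo group. And C6? It is a methylene carbon with two hydrogens, bonded to C9 and to a second methylene group. That second methylene group is attached to a benzene ring, and the ring carries a trifluoromethyl group in the para position. The benzene ring, the trifluoromethyl group and the second methylene group have no labels, and they are drawn the same on both sides.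

Which bonds change? C2-N4 breaks. What becomes of the two nitrogens? N3 and N4 leave as a molecule of dinitrogen, with N4-N3 drawn as a triple bond. C6-C9 breaks as well, and C6-C2 forms, so the methylene carbon C6 now stands on the carbon that held the diazo nitrogens. C9-C2 rises to a double bond.

What is new on the right? The second product is a ketene: C9 bears its oxygen and C2, with a double bond to each, and C2 bears its hydrogen and C6. Both products are drawn without formal charges.

Both barriers count from the reactant at its lowest located minimum, at B3LYP-D3(BJ)/def2-SVP in the gas phase, with geometries and harmonic frequencies of that level; in this class one molecule passes through the saddle point. The energy that vibrations keep at absolute zero, the zero-point energy, differs between starting point and saddle point: that difference is added. 43.6 kcal/mol in electronic energy, 39.9 kcal/mol with zero-point energy: a correction of -3.7 kcal/mol. 104 reactions of the class are counted: their median correction is -3.6 kcal/mol, and four of five run from -3.9 kcal/mol to -3.3 kcal/mol. A margin of 0.3 kcal/mol around the electronic barrier less 3.6 kcal/mol took in at least four in five of these reactions: keep it for a further reaction. What the median correction gives here, 40.0 kcal/mol, misses the computed 39.9 kcal/mol by 0.1 kcal/mol: inside the margin. With the geometries unchanged, a better level, ωB97M-V/def2-TZVP, gives this step an electronic barrier of 33.1 kcal/mol.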